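The ring of `C[C:9]1=[CH:3][CH2:13][CH2:6][CH:5]=[C:7]1C=O` has six carbons. C9 carries a methyl group and C7, its direct neighbour in the ring, a formyl group. Each of these two carbons is doubly bonded to another ring carbon: C9 to C3 and C7 to C5. The ring closes through C13 and C6, two adjacent methylene carbons, with C13 attached to C3 and C6 attached to C5. H13 is bonded to C13 and H6 to C6. The methyl-bearing C9 thus lies two ring bonds from C13, and the formyl-bearing C7 lies two ring bonds from C6. Neither group stands on a carbon that gives up a hydrogen. The partner `N#C/[CH:10]=[CH:8]/C#N` is an alkene with C10 and C8 as its two carbons, and each of them carries one cyano group. Any hydrogen taken up by C10 or C8 thus ends up on a carbon bearing a cyano group.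

The step as drawn is `C[C:9]1=[CH:3][CH2:13][CH2:6][CH:5]=[C:7]1C=O.N#C/[CH:10]=[CH:8]/C#N>>C[c:9]1[cH:3][cH:13][cH:6][cH:5][c:7]1C=O.N#C[CH2:10][CH2:8]C#N`. As drawn, from left to right, this step is a transfer of two hydrogens from a dihydroarene to an alkene, drawn as one step. Two bonds form, H13-C10 and H6-C8, and two break, H13-C13 and C6-H6. C10-C8 drops to a single bond, and C13-C6 gains double-bond character in the six-membered ring of `C[c:9]1[cH:3][cH:13][cH:6][cH:5][c:7]1C=O`, which keeps the methyl and formyl groups on C9 and C7. The cyano groups stay on C10 and C8 in `N#CCCC#N`. Open at this stage are the position of the transition state, the height of the barrier and the timing of the two breaking bonds on the ring.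

The setting, unless another is named: electronic energy, B3LYP-D3(BJ)/def2-SVP, the gas phase, with a barrier measured from the complex of the two partners. Charges are IAO charges and bond orders are Wiberg bond orders in the IAO basis. Where does the transition state lie? The transition state lies at 48% of the stretch of the path in which the bonds change, and judged by how far the bond changes have come, the transition state is early. The atoms to look at there are H13 and H6, with their bonds to C13, C6, C10 and C8. At 48% of the stretch of the path in which the bonds change, the electronic energy at B3LYP-D3(BJ)/def2-SVP in the gas phase is 27.8 kcal/mol above the complex of the two partners, with H13-C10 at 1.45 Å (bond order 0.38), H6-C8 at 1.52 Å (0.32), H13-C13 at 1.31 Å (0.52), C6-H6 at 1.27 Å (0.57). For the step as a whole, the calculation arrives at a barrier that comes to 27.8 kcal/mol above the complex of the two partners, in electronic energy at B3LYP-D3(BJ)/def2-SVP in the gas phase. Beside it stands a barrier that comes to 36.4 kcal/mol above the complex of the two partners, in electronic energy at ωB97M-V/def2-TZVP//B3LYP-D3(BJ)/def2-SVP in the gas phase.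

Do H13-C13 and C6-H6 change one after the other, or together? Along the path H13-C13 and C6-H6 change together. Along the path the bonds change in one stage.

Next, the bonds to look at are H13-C10 and H6-C8. At 95% of the stretch of the path in which the bonds change, the electronic energy at B3LYP-D3(BJ)/def2-SVP in the gas phase is 16.4 kcal/mol below the complex of the two partners, with H13-C10 at 1.09 Å (bond order 0.85), H6-C8 at 1.10 Å (0.86), H13-C13 at 1.82 Å (0.06), C6-H6 at 1.88 Å (0.05). The point at 95% of that stretch is not the path's end: its energy stands 21.4 kcal/mol above the minimum at the product end of the path. The step has a -37.8 kcal/mol reaction energy between the minima at the two ends of the path, in electronic energy at B3LYP-D3(BJ)/def2-SVP in the gas phase.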